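Trust only the drawing to begin with: `C/[N:7]=[N+:6](\C)[N-:2]C(=O)C(F)(F)F.C[CH:9]=[CH2:4]>>C[N:7]1[N:6](C)[N:2](C(=O)C(F)(F)F)[C@@H:9](C)[CH2:4]1`. The step drawn here, read from left to right, is a 1,3-dipolar cycloaddition of an azimine to an alkene.

In the azimine `C/[N:7]=[N+:6](\C)[N-:2]C(=O)C(F)(F)F`, the end atom N7 carries a methyl group and is double-bonded to N6. N6 carries a second methyl group and the formal positive charge. N2, at the other end, carries the formal negative charge and a trifluoroacetyl group: the carbonyl carbon stands directly on N2, and the trifluoromethyl group stands on that carbonyl carbon. In the alkene `C[CH:9]=[CH2:4]`, C9 carries a methyl group and C4 is the methylene end. So the two ends of the azimine are unlike, and the two alkene carbons are unlike as well.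

The product `C[N:7]1[N:6](C)[N:2](C(=O)C(F)(F)F)[C@@H:9](C)[CH2:4]1` fixes the pairing as drawn: N7 is joined to C4, N2 is joined to C9, and the ring closes through N6 on one side and through C4 and C9 on the other. Two bonds form, N7-C4 and N2-C9. N7-N6 drops to a single bond, and C4-C9 drops to a single bond. N6 stays between N7 and N2 and keeps its methyl group, N2 keeps the trifluoroacetyl group, and the formal charges are gone from the drawing of the product. The path taken here passes through the exo transition state, with the methyl group on C9 as the reference.

Distances and energies have to come from the calculation. The level is B3LYP-D3(BJ)/def2-SVP in the gas phase and the energies are given in electronic energy, unless something else is named; a barrier is counted from the complex of the two partners. Bond orders are Wiberg bond orders in the IAO basis.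

The atoms to watch are the two pairs that must meet. How far apart do N7 and C4 stand, and N2 and C9? At 1% of the stretch of the path in which the bonds change the electronic energy at B3LYP-D3(BJ)/def2-SVP in the gas phase is 4.8 kcal/mol above the complex of the two partners, with N7-C4 at 2.69 Å (bond order 0.06), N2-C9 at 2.70 Å (0.05).

The same four atoms stay in view. Where does the transition state lie? The transition state lies at 51% of the stretch of the path in which the bonds change. How high does it stand? Its height is a barrier of 13.4 kcal/mol in electronic energy above the complex of the two partners at B3LYP-D3(BJ)/def2-SVP in the gas phase. Beside it stands a barrier of 19.0 kcal/mol in electronic energy above the complex of the two partners at ωB97M-V/def2-TZVP//B3LYP-D3(BJ)/def2-SVP in the gas phase. How far have the two forming bonds come there? The two forming bonds have made 39% of their change in bond order at the transition state, on average: by that measure (under 40% early, over 60% late) it is early; where it lies on the way, in per cent of the stretch, is another measure. The path runs in one stage.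

A sceptic looks once again at the same two pairs of atoms. How long are N7-C4 and N2-C9 on the far side of the saddle point? At 96% of the stretch of the path in which the bonds change the electronic energy at B3LYP-D3(BJ)/def2-SVP in the gas phase is 16.4 kcal/mol below the complex of the two partners, with N7-C4 at 1.48 Å (bond order 0.98), N2-C9 at 1.71 Å (0.82). The point at 96% of that stretch is not the path's end: its energy stands 12.4 kcal/mol above the minimum at the product end of the path. Over the whole path the calculation gives a reaction energy of -28.8 kcal/mol in electronic energy between the minima at the two ends of the path at B3LYP-D3(BJ)/def2-SVP in the gas phase.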